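A: Start with what sits on the reacting atoms in `CO[C@@H:9]([CH:4]=[CH2:3])[C@H:1](OC)[CH:5]=[CH2:6]>>CO/[CH:9]=[CH:4]\[CH2:3][CH2:6]/[CH:5]=[CH:1]\OC`. C9 and C1 are bonded to each other, and each carries a methoxy group and a vinyl group. C3 and C6 are the methylene ends of those vinyl groups.

B: Which bonds change?

A: C3-C6 forms and C9-C1 breaks. C4-C9 rises to a double bond and C1-C5 rises to a double bond, while C3-C4 drops to a single bond and C5-C6 drops to a single bond.

The step drawn here, read from left to right, is a Cope rearrangement.

B: And the shape of the saddle point?

A: The reacting atoms form a ring of six atoms, in a boat.

B: What would the structures lead one to expect for the height?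

A: The forecaster reasoned that oxygen lone pairs next to the stretching C9-C1 bond would help that bond break. It expected the boat to cost energy over a chair, and it reasoned that the two methoxy groups should still bring the barrier under that of an unsubstituted diene.

B: And the far end of the step?

A: The forecaster reasoned that conjugated enol ethers would replace terminal alkenes. It expected the cis double bonds to cost a little, but it judged that the step should clearly release energy.

B: So what comes out?

A: For the numbers, what follows is electronic energy at ωB97M-V/def2-TZVP on geometries from B3LYP-D3(BJ)/def2-SVP in the gas phase, with each barrier counted from the reactant at its lowest located minimum, wherever nothing else is named. The saddle point stands at a 48.3 kcal/mol barrier at ωB97M-V/def2-TZVP//B3LYP-D3(BJ)/def2-SVP in the gas phase, in electronic energy, above the reactant at its lowest located minimum. The blind forecast of 36.0 kcal/mol for the barrier in electronic energy above the reactant at its lowest located minimum at ωB97M-V/def2-TZVP//B3LYP-D3(BJ)/def2-SVP in the gas phase was 12.3 kcal/mol too low.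

B: Does the kind of energy matter?

A: Zero-point energy is the vibrational energy that a molecule keeps even in its lowest state. With that term included, the saddle point stands at a 47.9 kcal/mol barrier at ωB97M-V/def2-TZVP//B3LYP-D3(BJ)/def2-SVP in the gas phase, in electronic energy with zero-point energy, above the reactant at its lowest located minimum.

B: Enthalpy?

A: That kind of energy yields a 47.1 kcal/mol barrier at ωB97M-V/def2-TZVP//B3LYP-D3(BJ)/def2-SVP in the gas phase, in enthalpy, above the reactant at its lowest located minimum.

B: Free energy?

A: The harmonic treatment yields a 50.2 kcal/mol barrier at ωB97M-V/def2-TZVP//B3LYP-D3(BJ)/def2-SVP in the gas phase, in free energy (harmonic, 1 atm), above the reactant at its lowest located minimum. Treating the low modes apart brings a 49.2 kcal/mol barrier at ωB97M-V/def2-TZVP//B3LYP-D3(BJ)/def2-SVP in the gas phase, in free energy (low modes after Grimme, 1 atm), above the reactant at its lowest located minimum.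

B: And the standard state?

A: The harmonic treatment then comes to a 50.2 kcal/mol barrier at ωB97M-V/def2-TZVP//B3LYP-D3(BJ)/def2-SVP in the gas phase, in free energy (harmonic, 1 M), above the reactant at its lowest located minimum. The low-mode treatment comes to a 49.2 kcal/mol barrier at ωB97M-V/def2-TZVP//B3LYP-D3(BJ)/def2-SVP in the gas phase, in free energy (low modes after Grimme, 1 M), above the reactant at its lowest located minimum.

B: Where does the step lead?

A: The step has a reaction energy of -6.9 kcal/mol at B3LYP-D3(BJ)/def2-SVP in the gas phase, in electronic energy, between the minima at the two ends of the path. The path has a reaction energy of -4.5 kcal/mol at ωB97M-V/def2-TZVP//B3LYP-D3(BJ)/def2-SVP in the gas phase, in electronic energy, between the minima at the two ends of the path. The two species show a reaction energy of -4.5 kcal/mol at ωB97M-V/def2-TZVP//B3LYP-D3(BJ)/def2-SVP in the gas phase, in electronic energy, between the reactant and the product, each at its lowest located minimum. The blind forecast of -12.0 kcal/mol for the reaction energy in electronic energy between the reactant and the product, each at its lowest located minimum at ωB97M-V/def2-TZVP//B3LYP-D3(BJ)/def2-SVP in the gas phase was 7.5 kcal/mol too low.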